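The bonds to be made and broken in `C[C:9](=[S:2])[O:4][c:5]1ccc(C2CCC2)cc1>>C[C:9]([S:2][c:5]1ccc(C2CCC2)cc1)=[O:4]` are C5-S2, which forms, and C5-O4, which breaks. As drawn, from left to right, this step is a 1,3 shift of an aryl group from oxygen to sulfur in O-aryl thiono compounds. The ring carbon C5 is the atom that changes partners, and the ring carries a cyclobutyl group para to it. C9 carries a methyl group, a double bond to S2 and a single bond to O4. In the product, O4-C9 rises to a double bond and C9-S2 drops to a single bond. One molecule goes in and one comes out.

What does that exchange cost? How high is the saddle point between these two structures, and does the answer stay the same when I quote a different kind of energy? From which starting point do I count it? And where does the step end up?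

For the energies, unless something else is named, barriers are counted from the reactant at its lowest located minimum and given in electronic energy, in the gas phase, at ωB97M-V/def2-TZVP//B3LYP-D3(BJ)/def2-SVP. The calculation gives this step a barrier of 44.5 kcal/mol above the reactant at its lowest located minimum, in electronic energy at ωB97M-V/def2-TZVP//B3LYP-D3(BJ)/def2-SVP in the gas phase.

A chemist has to know which figure is being quoted, so I take the kinds of energy one at a time. With zero-point energy included, the step has a barrier of 42.8 kcal/mol above the reactant at its lowest located minimum, in electronic energy with zero-point energy at ωB97M-V/def2-TZVP//B3LYP-D3(BJ)/def2-SVP in the gas phase. The enthalpy of activation is the heat content of the saddle point minus that of the reactant, with zero-point and thermal energy counted in on both sides. In enthalpy the step has a barrier of 42.7 kcal/mol above the reactant at its lowest located minimum, in enthalpy at ωB97M-V/def2-TZVP//B3LYP-D3(BJ)/def2-SVP in the gas phase. Seen from the geometry calculation, at B3LYP-D3(BJ)/def2-SVP in the gas phase, enthalpy in place of electronic energy lowers the barrier, counted from the reactant at its lowest located minimum, by 1.8 kcal/mol. Free energy with a harmonic treatment brings a barrier of 44.0 kcal/mol above the reactant at its lowest located minimum, in free energy (harmonic, 1 atm) at ωB97M-V/def2-TZVP//B3LYP-D3(BJ)/def2-SVP in the gas phase. Back in the geometry calculation, at B3LYP-D3(BJ)/def2-SVP in the gas phase, free energy (harmonic, 1 atm) in place of electronic energy moves the barrier, counted from the reactant at its lowest located minimum, by 0.5 kcal/mol: the two values count as about the same. Treating the low modes after Grimme brings a barrier of 43.3 kcal/mol above the reactant at its lowest located minimum, in free energy (low modes after Grimme, 1 atm) at ωB97M-V/def2-TZVP//B3LYP-D3(BJ)/def2-SVP in the gas phase. A change of standard state then brings a barrier of 43.3 kcal/mol above the reactant at its lowest located minimum, in free energy (low modes after Grimme, 1 M) at ωB97M-V/def2-TZVP//B3LYP-D3(BJ)/def2-SVP in the gas phase.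

That leaves the zero of the count. One molecule reacts here, so the count begins at the reactant itself. Its lowest minimum has served as the zero so far. The minimum at the reactant end of the path is a starting point of its own, and from there the step has a barrier of 44.5 kcal/mol above the minimum at the reactant end of the path, in electronic energy at ωB97M-V/def2-TZVP//B3LYP-D3(BJ)/def2-SVP in the gas phase.

Now to where the step leads. The step has a -11.1 kcal/mol reaction energy between the minima at the two ends of the path, in electronic energy at B3LYP-D3(BJ)/def2-SVP in the gas phase. It shows a -12.1 kcal/mol reaction energy between the minima at the two ends of the path, in electronic energy at ωB97M-V/def2-TZVP//B3LYP-D3(BJ)/def2-SVP in the gas phase.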